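`[H]/N=[C:9](/[CH3:6])[CH2:7][N:3]=O`

One bond has to be made and two have to be broken. C6-N3 forms, C6-C9 breaks and C7-N3 breaks, while C7-C9, drawn single in the reactant, rises to a double bond. The whole change reads `[H]/N=[C:9](/[CH3:6])[CH2:7][N:3]=O>>N=[C:9]=[CH2:7].O=[N:3][CH3:6]`.

In the reactant `[H]/N=[C:9](/[CH3:6])[CH2:7][N:3]=O` the imine carbon C9 bears the methyl group C6 and the methylene group C7, and C7 bears the nitroso nitrogen N3. The methyl group thus passes from C9 to N3, and the molecule divides into two fragments, `[CH2:7]=[C:9]=N` and `[CH3:6][N:3]=O`. At the saddle point the reacting atoms C6, C9, C7 and N3 form a ring of four atoms.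

The saddle point and the minima on both sides of it were optimised at B3LYP-D3(BJ)/def2-SVP; each of the other levels is a single point on these structures. Two questions are open. How high is the barrier of this methyl shift with fragmentation? By how much does the number differ when another level evaluates the same set of structures?

For the convention of the energies, the level is B3LYP-D3(BJ)/def2-SVP in the gas phase and the energies are given in electronic energy, unless something else is named; a barrier is counted from the minimum at the reactant end of the path. For the climb from `[H]/N=C(/C)CN=O` to the four-membered saddle point, the barrier in electronic energy above the minimum at the reactant end of the path in the gas phase, always with the saddle point and the minima on both sides as optimised at B3LYP-D3(BJ)/def2-SVP, comes to 76.2 kcal/mol at B3LYP-D3(BJ)/def2-SVP, 76.5 kcal/mol at B3LYP/def2-SVP, 84.2 kcal/mol at M06-2X/def2-TZVP and 85.2 kcal/mol at ωB97M-V/def2-TZVP.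

The reaction energies are taken next, in the same order of levels. The geometry's own level yields a reaction energy of 27.0 kcal/mol in electronic energy between the minima at the two ends of the path at B3LYP-D3(BJ)/def2-SVP in the gas phase. The single point lacking the dispersion term has a reaction energy of 25.6 kcal/mol in electronic energy between the minima at the two ends of the path at B3LYP/def2-SVP//B3LYP-D3(BJ)/def2-SVP in the gas phase. Next comes a reaction energy of 26.5 kcal/mol in electronic energy between the minima at the two ends of the path at M06-2X/def2-TZVP//B3LYP-D3(BJ)/def2-SVP in the gas phase. The fourth value is a reaction energy of 27.4 kcal/mol in electronic energy between the minima at the two ends of the path at ωB97M-V/def2-TZVP//B3LYP-D3(BJ)/def2-SVP in the gas phase.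

There remain the shifts of the barrier against the geometry's own level. Going from B3LYP-D3(BJ)/def2-SVP to B3LYP/def2-SVP//B3LYP-D3(BJ)/def2-SVP, in electronic energy in the gas phase, moves the barrier, counted from the minimum at the reactant end of the path, by 0.3 kcal/mol, which counts as about the same. Going from B3LYP-D3(BJ)/def2-SVP to M06-2X/def2-TZVP//B3LYP-D3(BJ)/def2-SVP, in electronic energy in the gas phase, raises the barrier, counted from the minimum at the reactant end of the path, by 8.1 kcal/mol. Going from B3LYP-D3(BJ)/def2-SVP to ωB97M-V/def2-TZVP//B3LYP-D3(BJ)/def2-SVP, in electronic energy in the gas phase, raises the barrier, counted from the minimum at the reactant end of the path, by 9.0 kcal/mol.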